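What happens to the bonds in the step `C[N-:8][N+:7]#[C:9]C(F)(F)F.C[C@@H](C(F)F)[CH:3]=[O:5]>>C[C@@H](C(F)F)[C@H:3]1[N:8](C)[N:7]=[C:9](C(F)(F)F)[O:5]1`, and how high is its barrier?

The ring of five atoms in which the bonds change runs from C3 to O5, on to C9, N7 and N8, and back to C3. As drawn, from left to right, this step is a 1,3-dipolar cycloaddition of a nitrile imine to a carbonyl group. Partner A is `C[N-:8][N+:7]#[C:9]C(F)(F)F`, which bears N7, N8 and C9, and partner B is `C[C@H]([CH:3]=[O:5])C(F)F`, which bears C3 and O5.

Partner A carries a negative formal charge on N8, which also bears a methyl group, and a positive formal charge on N7, which is triple-bonded to C9. The trifluoromethyl group stands on C9. In partner B, C3 bears a hydrogen and is doubly bonded to O5, and next to it stands a carbon with a methyl group and a difluoromethyl group. Two bonds form, C9-O5 and N8-C3. C9-N7 drops to a double bond and O5-C3 drops to a single bond.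

The bond orders are of Wiberg's kind, in the IAO basis and the charges are IAO charges, at B3LYP-D3(BJ)/def2-SVP. Do the two new bonds grow in the same stretch of the path, or does one run ahead? Where between reactant and product does the transition state lie? Which partner gives up electrons? What does it cost to bend each partner into shape? How high is the barrier, and where does the step end?

The optimised saddle point, with a single imaginary frequency of 294i cm-1, has C9-O5 at 2.10 Å and N8-C3 at 2.14 Å at the transition state. The finished ring has a C9-O5 distance of 1.37 Å at the product end of the path and an N8-C3 distance of 1.47 Å. Bond by bond, C9-O5 has made 23% of its change in bond order at the transition state, and N8-C3 has made 30% of its change in bond order. The two forming bonds have made 26% of their change in bond order on average, and the transition state is early. In the two drawn multiple bonds, the saddle point has a C9-N7 bond order of 2.01 at the transition state and an O5-C3 bond order of 1.60. Along the path N8-C3 and C9-O5 change together, and the path runs in one stage. The calculation assigns a synchronicity of 0.86 at the transition state.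

On the electrons, partner A has given up 0.13 e of charge at the transition state, and partner B has taken up 0.13 e of charge at the transition state. The frontier orbitals of the two molecules put a gap of 5.8 eV from the HOMO of partner A to the LUMO of partner B at B3LYP-D3(BJ)/def2-SVP beside a gap of 6.0 eV from the HOMO of partner B to the LUMO of partner A at B3LYP-D3(BJ)/def2-SVP.

Now the energies. Unless something else is named, an energy here is an electronic energy at ωB97M-V/def2-TZVP on geometries from B3LYP-D3(BJ)/def2-SVP in the gas phase and a barrier is counted from the separated molecules. For the bending of the two molecules, the electronic distortion energy of partner B at B3LYP-D3(BJ)/def2-SVP in the gas phase, 5.8 kcal/mol, is smaller than that of partner A, 15.8 kcal/mol. Set against that cost stands an electronic interaction energy of -20.6 kcal/mol between the two distorted partners at the transition state at B3LYP-D3(BJ)/def2-SVP in the gas phase.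

In the calculation, level after level on the same structures (the saddle point and the minima on both sides, from B3LYP-D3(BJ)/def2-SVP), the barrier in electronic energy above the separated molecules in the gas phase reads 3.5 kcal/mol at ωB97X-D/def2-SVP, 8.5 kcal/mol at ωB97X-D/def2-TZVP and 5.5 kcal/mol at ωB97M-V/def2-TZVP. The step ends, as computed, with a -61.4 kcal/mol reaction energy in electronic energy between the separate, relaxed molecules of the two sides at ωB97M-V/def2-TZVP//B3LYP-D3(BJ)/def2-SVP in the gas phase.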